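What happens in this step, atom by atom, and what does the calculation make of it?

Start with the groups on the reacting atoms, as drawn in `[CH:2]#[N+:5][NH-:6].C[Si](C)(C)[C:7](C)=[CH2:3]>>C[Si](C)(C)[C@@:7]1(C)[NH:6][N:5]=[CH:2][CH2:3]1`. The step drawn here, read from left to right, is a 1,3-dipolar cycloaddition of a nitrile imine to an alkene. The nitrile imine is a chain of three heavy atoms: C2 carries one hydrogen and a triple bond to N5, N5 bears the formal positive charge, and N6 carries one hydrogen and the formal negative charge. Its partner is an alkene with two different ends. C3 is a methylene end with two hydrogens, while C7 carries a methyl group and a trimethylsilyl group. The product is a neutral five-membered ring of three carbons and two nitrogens, with both formal charges gone. Two bonds are new on this side: C2-C3 forms between the carbon end of the nitrile imine and the methylene end, and N6-C7 forms between the nitrogen end and the substituted alkene carbon. C3-C7 drops to a single bond. C2-N5 drops from a triple to a double bond, the one double bond of the ring. The methyl and trimethylsilyl groups on C7 now share that carbon with N6 and C3, and the product is drawn with one configuration at C7.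

The energies are electronic, in the gas phase; one set of geometries, optimised at B3LYP-D3(BJ)/def2-SVP, serves both levels; by reaction energy is meant the difference between the separate, relaxed molecules of the two sides. For this step the calculation gives a reaction energy of -62.3 kcal/mol at B3LYP-D3(BJ)/def2-SVP and of -55.7 kcal/mol at B3LYP-D3(BJ)/def2-TZVP; the shift is +6.6 kcal/mol. Within the class, over 323 counted steps, the median shift is +6.8 kcal/mol and eight of ten fall between +5.8 kcal/mol and +9.1 kcal/mol; among those counted, this step lies inside that span. Given a further step of the class, add 6.8 kcal/mol to the value at B3LYP-D3(BJ)/def2-SVP, and the result estimates its reaction energy at B3LYP-D3(BJ)/def2-TZVP, allowing 2.3 kcal/mol, as far as that span reaches from the median; the margin is on the shift between the two levels alone, not on how accurate either level is. Applied to this step, the rule turns -62.3 kcal/mol into -55.5 kcal/mol (plus 6.8 kcal/mol); the value computed at B3LYP-D3(BJ)/def2-TZVP is -55.7 kcal/mol; 0.2 kcal/mol apart, inside the margin. This step's reaction energy is better taken from ωB97M-V/def2-TZVP, which on the same geometries gives -66.9 kcal/mol.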